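Let us put the step on the board: `O=C(c1n(-n2c(c3c(cccc3)nc2C)=O)[c:4]([O-:9])cc1N)OCC.[CH3:8][Br:3]>>n1(c(c2c(nc1C)cccc2)=O)-n1c(C(OCC)=O)c(N)c[c:4]1[O:9][CH3:8].[Br-:3]`. On the left, O9 carries the negative charge and sits on C4, a carbon of a five-membered ring. Next to C4 stands the ring nitrogen, which bears a further ring system through a nitrogen-nitrogen bond. The other ring neighbour of that nitrogen carries the ester group, and beside it sits a ring carbon with an amino group. The partner is small: C8 has three hydrogens and Br3. As drawn, O9-C8 forms and C8-Br3 breaks. In kind, the step is a displacement of halide from an alkyl halide by an aryloxide.

What do we want to know? How high is the saddle point between these two sides? And when somebody quotes "the barrier", which kind of energy is meant, and counted from what?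

Let us fix our terms: gas-phase electronic energy is meant, measured from the isolated molecules, if nothing else is said. The source of both geometries and energies is the neural network potential OrbMol v2. On that footing the step has a barrier of 8.0 kcal/mol in electronic energy above the separate molecules. The path began from a single initial conformer.

In free energy the step has a barrier of 19.9 kcal/mol in free energy (298 K, 1 atm, Grimme's treatment of low modes) above the isolated molecules. The treatment named there gives each vibration an entropy between that of a harmonic oscillator and that of a free rotor, the softer the vibration, the closer to the rotor, while zero-point energy and enthalpy stay harmonic. Free energy instead of electronic energy raises the barrier measured from the separated molecules by 11.9 kcal/mol.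

Then the other question: where do we put the zero? Two partners give us two candidates. Back in electronic energy, the same saddle point shows a barrier of 17.7 kcal/mol in electronic energy above the complex of both partners. Counting from the partners' complex instead of the isolated molecules puts 9.7 kcal/mol on the electronic barrier. In free energy, that same zero gives a barrier of 18.7 kcal/mol in free energy above the partners' complex. The potential imitates ωB97M-V in def2-TZVPD.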